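`C[C:3]1=[C:1](F)[CH2:4][N:7]=[N:9][CH2:8]1>>C[C:3]([C:1](F)=[CH2:4])=[CH2:8].[N:7]#[N:9]`

`C[C:3]1=[C:1](c2ccccc2Cl)[CH2:4][N:7]=[N:9][CH2:8]1>>C[C:3]([C:1](c1ccccc1Cl)=[CH2:4])=[CH2:8].[N:7]#[N:9]`

One class holds both reactions shown: taken from left to right as drawn, either one is a retro-Diels-Alder loss of dinitrogen from a 3,6-dihydropyridazine to a diene.

The fluoro member and the 2-chlorophenyl member share one skeleton on the left-hand side: a single six-membered ring with two neighbouring nitrogens and a methyl group on a ring carbon. In both, the ring runs C3, C1, C4, N7, N9, C8 and back to C3, with double bonds at C1-C3 and N9-N7. The right-hand side of each holds two separate molecules: an open-chain diene, C8=C3-C1=C4, and dinitrogen. C4-N7 breaks and C8-N9 breaks, which opens the ring and frees both nitrogens as one molecule. C4-C1 rises to a double bond, and C3-C8 rises to a double bond. C1-C3 drops to a single bond. N9-N7 rises to a triple bond. The one group that is changed stands on C1: a fluorine atom in the fluoro member, a 2-chlorophenyl ring in the 2-chlorophenyl member. C1 is an atom whose bonds change, and the group sits directly on it on both sides, as a ring substituent on the left and on an inner diene carbon on the right. C4-N7 begins one bond away from C1, and C8-N9 begins two bonds away.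

Right-hand side less left-hand side, taken between the separate, relaxed molecules of the two sides: that is either member's reaction energy; the structures of reactants and products were optimised once, in the gas phase, and both media use them; lower means further towards the negative; at 1.0 kcal/mol or less apart, two reaction energies are too close to call; neither the kind of energy nor the level changes: each number is an electronic reaction energy at B3LYP-D3(BJ)/def2-SVP.

In the gas phase the fluoro member shows a reaction energy of -33.4 kcal/mol, the 2-chlorophenyl member one of -28.5 kcal/mol; the fluoro member's reaction energy is the lower of the two, by 4.9 kcal/mol.

Taken in a conductor-like polarizable continuum model of toluene, the reaction energy is -31.5 kcal/mol in the fluoro member's case and -26.6 kcal/mol in the 2-chlorophenyl member's: the fluoro member is lower in reaction energy by 4.9 kcal/mol.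

On paper, the 2-chlorophenyl member's reaction forwards and the fluoro member's backwards add up to an exchange, whose energy is the 2-chlorophenyl member's reaction energy less the fluoro member's.

The step from the gas phase to the conductor-like model of toluene changes the reaction energy of the fluoro member by +1.9 kcal/mol and that of the 2-chlorophenyl member by +1.9 kcal/mol: the difference stays at +4.9 kcal/mol, the same to the tenth.

The count for this class covers 315 pairs built from 253 reactions: the median shift of a reaction energy is 1.7 kcal/mol in size, the median change of a difference 0.2 kcal/mol; eight in ten differences change by 0.4 kcal/mol or less; a lower member can be named in the gas phase in 240 pairs: in the conductor-like model of toluene the same member is lower in 233, the other in none, and the call is too close in 7; this pair was itself counted.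

For one more pair from the class, the difference in the gas phase is kept as the estimate in the conductor-like model of toluene, with 0.4 kcal/mol either way covering eight cases out of ten; of the 240 ranked pairs the ranking survives in 233; for a single reaction energy the median shift is 1.7 kcal/mol, two times the difference's 0.2 kcal/mol or more; the 0.4 kcal/mol reflects how the differences scatter, not how accurate the continuum model is.

In this pair the difference is the same to the tenth at both settings, within the rule's 0.4 kcal/mol; and the fluoro member keeps the lower reaction energy from the gas phase to the conductor-like model of toluene.

How often such an estimate holds was counted on some computed cases of the class; for further cases it may hold less often.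

The gas-phase reaction energies are better taken from ωB97M-V/def2-TZVP, which on the same geometries gives -38.9 kcal/mol for the fluoro member and -34.4 kcal/mol for the 2-chlorophenyl member.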